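`[H]/[N:8]=[C:2](\O)[N:5]=[C:7](N)N`

Look at the bonds between C7, N5, C2 and N8 that have to be made and broken in this step, `[H]/[N:8]=[C:2](\O)[N:5]=[C:7](N)N>>N[C:7]1(N)[N:5]=[C:2](O)[NH:8]1`. What is called its class here: steps of two public data sets, computed anew, whose bonds form, break and change in order between the same elements and in the same pattern as this one's.

What do you have on the left? One neutral open-chain molecule, with no partner: nothing enters the step and nothing leaves it. Read the chain from one end to the other. N8 is double-bonded to C2, C2 is single-bonded to N5, and N5 is double-bonded to C7. You therefore have two carbon-nitrogen double bonds joined through N5, which carries no hydrogen. What sits at C7, the carbon at one end of this chain? Two amino groups. What sits at N8, the nitrogen at the other end? One hydrogen. And C2, in the middle of the chain, bears a hydroxyl group.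

Which bond is new? C7-N8 forms, and it joins the two ends of the chain. What has to break? No bond between these four atoms is lost outright; the other three change their order. C7-N5 drops to a single bond. C2-N5 rises to a double bond. C2-N8 drops to a single bond. Does a hydrogen have to move? No, each one stays on its own atom. At the saddle point, the reacting atoms form a ring of four atoms.

And what is new in the product, `N[C:7]1(N)[N:5]=[C:2](O)[NH:8]1`? A four-membered ring closed by the new bond, with one carbon-nitrogen double bond in it, now between C2 and N5. C7 now bears its two amino groups and two ring nitrogens.

Both barriers are electronic energies in the gas phase, counted from the minimum at the reactant end of the path, on geometries from B3LYP-D3(BJ)/def2-SVP. -1.5 kcal/mol: by so much this step's barrier moves from M06-2X/def2-TZVP, 43.3 kcal/mol, to ωB97M-V/def2-TZVP, 41.8 kcal/mol. The class's own record, 33 steps computed alike: a median move of -1.9 kcal/mol, eight of ten from -2.3 kcal/mol to -1.4 kcal/mol: this step lies inside that span. The barrier at M06-2X/def2-TZVP with the class's median added came within 0.5 kcal/mol of the barrier at ωB97M-V/def2-TZVP in eight of ten or more of these steps: allow for as much on a next step of the class. For this step too the sum came within the allowance: 41.4 kcal/mol, 0.4 kcal/mol from its barrier at ωB97M-V/def2-TZVP; with nothing added the two barriers lie 1.5 kcal/mol apart; this step is itself among the 33 steps counted.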